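`C[C-:3](C)/[C:5](O)=[CH:9]\[NH+:4]=[CH2:7]`

Nothing about this ring closure is taken on trust here; each claim waits for its number. The ring in which the bonds change has five atoms: C3, C5, C9, N4 and C7. In the open chain `C[C-:3](C)/[C:5](O)=[CH:9]\[NH+:4]=[CH2:7]` four of the five links of that ring are already drawn. C3 carries two methyl groups and a formal negative charge and is joined to C5, the carbon with the hydroxyl group. C5 is drawn with a double bond to C9. C9 is joined to N4, which carries the formal positive charge and a double bond to the terminal methylene carbon C7. The two ends of the chain, C3 and C7, have no bond between them. In the product `C[C:3]1(C)[CH2:7][NH:4][CH:9]=[C:5]1O` that bond exists, both formal charges are gone, and the five atoms make a closed ring.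

So C3-C7 forms. C7-N4 drops to a single bond in the drawing. What has to be known beyond the drawing? How long is the gap between C3 and C7 where the bond changes set in, and what does the energy stand at there? Where on the path does the transition state lie? Do the bonds change in one go or in separate stages? How high is the barrier, and does a second method give another value?

Two conventions come ahead of any number. For the bonds, the bond orders are of Wiberg's kind, in the IAO basis. For the energies, what follows is electronic energy at B3LYP-D3(BJ)/def2-SVP in the gas phase wherever nothing else is named, with each barrier counted from the minimum at the reactant end of the path.

The thing to look at near the start of the stretch is the distance between the two chain ends. The calculation gives the following there: 1% into the stretch of the path in which the bonds change, the electronic energy at B3LYP-D3(BJ)/def2-SVP in the gas phase stands at 6.1 kcal/mol above the minimum at the reactant end of the path; C3-C7 is 3.06 Å long (bond order 0.13).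

Next, the location of the saddle point has to be known, and the calculation places it: the transition state lies at 46% of the stretch of the path in which the bonds change. Measured on the bonds themselves, judged by how far the bond changes have come, the transition state is early.

What does the new bond look like just past that point? The quantity to watch is again the separation of C3 and C7 and the bond order that goes with it. By the calculation, 51% into the stretch of the path in which the bonds change, the electronic energy at B3LYP-D3(BJ)/def2-SVP in the gas phase stands at 14.6 kcal/mol above the minimum at the reactant end of the path; C3-C7 is 2.44 Å long (bond order 0.44).

How much further along does the new bond reach its midpoint? According to the calculation, C3-C7 is half changed at 58% of the stretch of the path in which the bonds change.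

On the question of stages, along the path the bonds change in one stage.

There remains the height. For the path itself the calculation gives a barrier of 14.9 kcal/mol in electronic energy above the minimum at the reactant end of the path at B3LYP-D3(BJ)/def2-SVP in the gas phase. On the same geometries the second method gives a barrier of 14.3 kcal/mol in electronic energy above the minimum at the reactant end of the path at ωB97M-V/def2-TZVP//B3LYP-D3(BJ)/def2-SVP in the gas phase.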